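Let us see what sits on the reacting atoms of `C1CC1[N+:2](=[CH2:7])[O-:1].C1C[CH:9]=[CH:4]1>>C1CC1[N:2]1[CH2:7][C@@H:4]2CC[C@@H:9]2[O:1]1`. N2 carries a cyclopropyl group and a formal positive charge, O1 stands next to it with a formal negative charge, and C7 on the other side of N2 is a bare methylene end. The partner is a four-membered carbon ring with one double bond. That double bond is C4-C9, and each of its carbons holds one hydrogen.

The step drawn here, read from left to right, is a 1,3-dipolar cycloaddition of a nitrone to an alkene. Two bonds form, C7-C4 and O1-C9, and we close a five-membered ring through N2. In the same step C7-N2 drops to a single bond and C4-C9 drops to a single bond. The saddle point we follow is the exo one.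

How high should it stand? The forecaster reasoned that a small methylene end on the dipole should be quite reactive. It reasoned that the cyclopropyl group would stay out of the way of C7 and O1. The forecaster expected the four-membered ring to bring a lower barrier than an ordinary alkene would. For the overall change, two new single bonds in place of two pi bonds should make the step distinctly exothermic. The forecaster expected the four-membered ring to add to that release. It assumed that the new fused rings would take part of it back.

Here we fix how we count: unless something else is named, barriers are counted from the separated molecules and given in electronic energy, in the gas phase, at ωB97M-V/def2-TZVP//B3LYP-D3(BJ)/def2-SVP. On that count the calculation has an 11.5 kcal/mol barrier in electronic energy above the separated molecules at ωB97M-V/def2-TZVP//B3LYP-D3(BJ)/def2-SVP in the gas phase. On the height of this saddle point, the blind forecast of 12.0 kcal/mol for the barrier in electronic energy above the separated molecules at ωB97M-V/def2-TZVP//B3LYP-D3(BJ)/def2-SVP in the gas phase was 0.5 kcal/mol too high, which counts as a hit.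

Now we move the zero to the complex, and the board carries a 14.9 kcal/mol barrier in electronic energy above the complex of the two partners at ωB97M-V/def2-TZVP//B3LYP-D3(BJ)/def2-SVP in the gas phase. The gap between the two zeros can also be read on the method that made the geometries. Counted from the complex of the two partners the barrier in electronic energy at B3LYP-D3(BJ)/def2-SVP in the gas phase is 5.1 kcal/mol higher than counted from the separated molecules. Keep basis-set superposition in mind: with a double-zeta basis, partners that sit close use each other's basis functions, so the complex and the saddle point both come out a few kcal/mol too low relative to the separated molecules.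

Next we keep the structures and change the method. Level after level on the same structures (the saddle point and the minima on both sides, from B3LYP-D3(BJ)/def2-SVP), the barrier in electronic energy above the separated molecules in the gas phase reads 6.4 kcal/mol at B3LYP-D3(BJ)/def2-SVP, 6.4 kcal/mol at B3LYP-D3(BJ)/6-31G(d), 10.9 kcal/mol at B3LYP-D3(BJ)/def2-TZVP, 8.6 kcal/mol at M06-2X/6-31G(d) and 11.5 kcal/mol at ωB97M-V/def2-TZVP. Entry by entry, set against B3LYP-D3(BJ)/def2-SVP, B3LYP-D3(BJ)/6-31G(d)//B3LYP-D3(BJ)/def2-SVP moves the barrier, counted from the separated molecules, by 0.0 kcal/mol: the two values count as about the same; both barriers are in electronic energy in the gas phase. Moving along the row, set against B3LYP-D3(BJ)/def2-SVP, B3LYP-D3(BJ)/def2-TZVP//B3LYP-D3(BJ)/def2-SVP raises the barrier, counted from the separated molecules, by 4.5 kcal/mol; both barriers are in electronic energy in the gas phase. For the other functional, set against B3LYP-D3(BJ)/def2-SVP, M06-2X/6-31G(d)//B3LYP-D3(BJ)/def2-SVP raises the barrier, counted from the separated molecules, by 2.2 kcal/mol; both barriers are in electronic energy in the gas phase.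

Last we change the medium, with two continuum models for each of two solvents. Going from the gas phase to a conductor-like polarizable continuum model of acetonitrile at B3LYP-D3(BJ)/def2-SVP, in electronic energy, raises the barrier, counted from the separated molecules, by 2.1 kcal/mol, and going from the gas phase to the SMD (solvation model based on density) continuum model of acetonitrile at B3LYP-D3(BJ)/def2-SVP, in electronic energy, raises the barrier, counted from the separated molecules, by 2.0 kcal/mol. Going from the gas phase to a conductor-like polarizable continuum model of toluene at B3LYP-D3(BJ)/def2-SVP, in electronic energy, raises the barrier, counted from the separated molecules, by 1.1 kcal/mol, and going from the gas phase to the SMD (solvation model based on density) continuum model of toluene at B3LYP-D3(BJ)/def2-SVP, in electronic energy, raises the barrier, counted from the separated molecules, by 1.7 kcal/mol.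

Now we go to where the step leads. The step has a reaction energy that comes to -29.7 kcal/mol in electronic energy between the minima at the two ends of the path at B3LYP-D3(BJ)/def2-SVP in the gas phase. The path carries a reaction energy that comes to -34.6 kcal/mol in electronic energy between the minima at the two ends of the path at ωB97M-V/def2-TZVP//B3LYP-D3(BJ)/def2-SVP in the gas phase. The two sides show a reaction energy that comes to -43.7 kcal/mol in electronic energy between the separate, relaxed molecules of the two sides at ωB97M-V/def2-TZVP//B3LYP-D3(BJ)/def2-SVP in the gas phase. As for the energy of the whole change, the blind forecast of -35.0 kcal/mol for the reaction energy in electronic energy between the separate, relaxed molecules of the two sides at ωB97M-V/def2-TZVP//B3LYP-D3(BJ)/def2-SVP in the gas phase was 8.7 kcal/mol too high.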